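`CC(C)(C)[CH:8]=[N+:5]=[N-:7].C[C:6]#[C:2]Br>>CC(C)(C)[C@@H:8]1[N:5]=[N:7][C:2](Br)=[C:6]1C`

`COC(=O)[CH:8]=[N+:5]=[N-:7].C[C:6]#[C:2]Br>>COC(=O)[C@@H:8]1[N:5]=[N:7][C:2](Br)=[C:6]1C`

Each of the two reactions drawn here, read from left to right, is a 1,3-dipolar cycloaddition of a diazo compound to an alkyne.

One swap separates the two drawings, and it is on C8: the tert-butyl member has a tert-butyl group there, the methoxycarbonyl member a methoxycarbonyl group, a methyl ester attached through its carbonyl carbon. The rest is common to both reactions. In each diazo compound, C8 also carries one hydrogen and is double-bonded to N5, the middle nitrogen with the formal positive charge. N5 is double-bonded in turn to the end nitrogen N7, with the formal negative charge. The partner is the same in both: an alkyne with a methyl group on C6, a bromine on C2, and a triple bond between those two carbons.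

Two bonds form, C8-C6 and N7-C2, and no bond breaks outright as drawn. C8-N5 drops to a single bond, and C6-C2 is drawn as a double bond in the product. Note for later: the swapped group sits directly on C8, an atom that gains a bond. Each product is a ring of five atoms, C8, N5, N7, C2 and C6, with bromine on C2, methyl on C6, and C8 a saturated ring carbon holding its hydrogen and the swapped group.

Every barrier below is an electronic energy in the gas phase; a gap is called only where it is larger than 1.0 kcal/mol; the geometries come from B3LYP-D3(BJ)/def2-SVP for both levels; either member's barrier starts from the separated molecules.

At B3LYP-D3(BJ)/def2-SVP, the tert-butyl member has a barrier of 13.5 kcal/mol and the methoxycarbonyl member one of 16.6 kcal/mol; the gap is 3.1 kcal/mol, and the lower barrier is the tert-butyl member's.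

The barriers at ωB97M-V/def2-TZVP are 16.7 kcal/mol for the tert-butyl member and 20.7 kcal/mol for the methoxycarbonyl member; the tert-butyl member's is the lower by 4.0 kcal/mol.

From B3LYP-D3(BJ)/def2-SVP to ωB97M-V/def2-TZVP the tert-butyl member's barrier moves by +3.2 kcal/mol and the methoxycarbonyl member's by +4.1 kcal/mol; with its sign, as the methoxycarbonyl member's barrier less the tert-butyl member's, the gap reads +3.1 kcal/mol and then +4.0 kcal/mol: a move of 0.9 kcal/mol.

Over 327 counted pairs, made of 313 reactions of this class, by size, the median move is 3.5 kcal/mol for a barrier and 0.4 kcal/mol for a gap, and eight gaps of ten move by 1.1 kcal/mol or less; of the 226 pairs whose gap is called at B3LYP-D3(BJ)/def2-SVP, the order is kept at ωB97M-V/def2-TZVP by 209, turned round by 4 and too close to call for 13; this pair is among those counted.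

Turning to a further pair of the class, the gap at B3LYP-D3(BJ)/def2-SVP carries over to ωB97M-V/def2-TZVP as it is, within 1.1 kcal/mol in eight cases of ten; a barrier by itself moves by 3.5 kcal/mol in the median, at least twice as far as a gap (0.4 kcal/mol); these numbers are on the change of level alone, not on how true either level is.

Here the gap moves by 0.9 kcal/mol and so lies within the 1.1 kcal/mol that eight of ten keep; the pair's order holds: the tert-butyl member has the lower barrier at B3LYP-D3(BJ)/def2-SVP and at ωB97M-V/def2-TZVP.

How often such an estimate holds was counted on some computed cases of the class; for further cases it may hold less often.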